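`COC/[C:6](C)=[S+:5]/[O-:4].C[C:8]#[C:9]Br`

Start with the ring of atoms in which the bonds change: at the transition state the reacting atoms C6, S5, O4, C9 and C8 form a ring of five. Here is the step as drawn: `COC/[C:6](C)=[S+:5]/[O-:4].C[C:8]#[C:9]Br>>COC[C@:6]1(C)[S:5][O:4][C:9](Br)=[C:8]1C`. As drawn, from left to right, this step is a 1,3-dipolar cycloaddition of a sulfine (a thiocarbonyl oxide) to an alkyne.

You have two molecules on the left. In one of them C6 carries a methyl group and a methoxymethyl group and stands in a double bond to S5; S5 bears a formal positive charge and holds O4, which bears a formal negative charge. In the other, a triple bond joins C8 and C9, with a methyl group on C8 and a bromine atom on C9. On the right you have one molecule with one ring: C6 is bonded to S5, S5 to O4, O4 to C9, C9 to C8 by a double bond, and C8 to C6. Two bonds form, C6-C8 and O4-C9. C6-S5 drops to a single bond. C8-C9 is drawn triple on the left and double on the right. S5 and O4 carry no formal charge on the right, and C6 is now a stereocentre with four different neighbours: S5, C8, the methyl group and the methoxymethyl group. The bromine atom stays on C9, and the methyl group stays on C8.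

Keep one convention in mind: what follows is electronic energy at B3LYP-D3(BJ)/def2-SVP in the gas phase wherever nothing else is named, with each barrier counted from the complex of the two partners. Also, by bond order is meant the Wiberg bond order in the IAO basis, by charge the IAO charge.

Now go along the path with your eye on C6 and C8, then on O4 and C9, the pairs that carry the new bonds. At 4% of the stretch of the path in which the bonds change the electronic energy at B3LYP-D3(BJ)/def2-SVP in the gas phase is 13.6 kcal/mol above the complex of the two partners, with C6-C8 at 2.69 Å (bond order 0.06), O4-C9 at 2.50 Å (0.07).

How high is the barrier to forming C6-C8 and O4-C9? The calculation finds a barrier in electronic energy above the complex of the two partners at B3LYP-D3(BJ)/def2-SVP in the gas phase that comes to 22.1 kcal/mol. Beside it stands a barrier in electronic energy above the complex of the two partners at ωB97M-V/def2-TZVP//B3LYP-D3(BJ)/def2-SVP in the gas phase that comes to 30.1 kcal/mol.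

Where on the path does the transition state lie, as C6-C8 and O4-C9 form? The transition state comes at 37% of the stretch of the path in which the bonds change. Judged by how far the bond changes have come, the transition state is early. The path runs in one stage.

Turn again to C6-C8 and O4-C9, the two new bonds of the ring. At 96% of the stretch of the path in which the bonds change the electronic energy at B3LYP-D3(BJ)/def2-SVP in the gas phase is 30.2 kcal/mol below the complex of the two partners, with C6-C8 at 1.71 Å (bond order 0.90), O4-C9 at 1.40 Å (1.02). At 96% of that stretch the path is not yet at its end: the energy there lies 25.2 kcal/mol above the minimum at the product end of the path. The step has a reaction energy in electronic energy between the minima at the two ends of the path at B3LYP-D3(BJ)/def2-SVP in the gas phase that comes to -55.4 kcal/mol. Oxidised sulfur needs a larger basis than def2-SVP. With the geometries unchanged, a better level, ωB97M-V/def2-TZVP, gives this step a reaction energy of -46.8 kcal/mol.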